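In `C#C[C@H](C=O)[CH2:9][OH:5]` the reacting atoms sit at a primary alcohol end: C9 carries the hydroxyl oxygen O5 and two hydrogens, one of them H9, O5 carries H5, and the carbon next to C9 bears an ethynyl group and a formyl group. Those two groups stay as drawn in the products, `[H][H]` and `C#CC(C=O)[CH:9]=[O:5]`. H9 and H5 leave from adjacent atoms: C9-H9 breaks, O5-H5 breaks, H5-H9 forms as a new bond, and O5-C9 rises to a double bond. One molecule thus gives two, and C9 ends as the carbon of a second formyl group. At the saddle point, C9, O5, H5 and H9 form a ring of four atoms. That saddle point and the minima on both sides were optimised at B3LYP-D3(BJ)/def2-SVP in the gas phase; the other levels are single points on those structures. How high does the saddle point stand above the alcohol, what does the step cost from end to end, and how far do these numbers differ from level to level?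

What follows is electronic energy at B3LYP-D3(BJ)/def2-SVP in the gas phase wherever nothing else is named, with each barrier counted from the minimum at the reactant end of the path. For the step as drawn, the calculation finds a barrier in electronic energy above the minimum at the reactant end of the path at B3LYP-D3(BJ)/def2-SVP in the gas phase that comes to 90.5 kcal/mol. End to end, the step has a reaction energy in electronic energy between the minima at the two ends of the path at B3LYP-D3(BJ)/def2-SVP in the gas phase that comes to 22.5 kcal/mol.

The first single point to take shares its basis set with the level of the optimisation. Here the step has a barrier in electronic energy above the minimum at the reactant end of the path at B3LYP/def2-SVP//B3LYP-D3(BJ)/def2-SVP in the gas phase that comes to 91.0 kcal/mol. End to end, it has a reaction energy in electronic energy between the minima at the two ends of the path at B3LYP/def2-SVP//B3LYP-D3(BJ)/def2-SVP in the gas phase that comes to 22.0 kcal/mol. Going from B3LYP-D3(BJ)/def2-SVP to B3LYP/def2-SVP//B3LYP-D3(BJ)/def2-SVP, in electronic energy in the gas phase, moves the barrier, counted from the minimum at the reactant end of the path, by 0.5 kcal/mol, which counts as about the same.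

The remaining two levels share a basis set with each other, one that differs from that of the first pair. The first of these two returns a barrier in electronic energy above the minimum at the reactant end of the path at M06-2X/def2-TZVP//B3LYP-D3(BJ)/def2-SVP in the gas phase that comes to 94.3 kcal/mol. From end to end, the step comes out with a reaction energy in electronic energy between the minima at the two ends of the path at M06-2X/def2-TZVP//B3LYP-D3(BJ)/def2-SVP in the gas phase that comes to 26.2 kcal/mol. Going from B3LYP-D3(BJ)/def2-SVP to M06-2X/def2-TZVP//B3LYP-D3(BJ)/def2-SVP, in electronic energy in the gas phase, raises the barrier, counted from the minimum at the reactant end of the path, by 3.8 kcal/mol. The second of the pair returns a barrier in electronic energy above the minimum at the reactant end of the path at ωB97M-V/def2-TZVP//B3LYP-D3(BJ)/def2-SVP in the gas phase that comes to 92.7 kcal/mol. For the two ends of the path, the calculation has a reaction energy in electronic energy between the minima at the two ends of the path at ωB97M-V/def2-TZVP//B3LYP-D3(BJ)/def2-SVP in the gas phase that comes to 25.0 kcal/mol. Going from B3LYP-D3(BJ)/def2-SVP to ωB97M-V/def2-TZVP//B3LYP-D3(BJ)/def2-SVP, in electronic energy in the gas phase, raises the barrier, counted from the minimum at the reactant end of the path, by 2.2 kcal/mol.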